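`COC(OC)[C:1]#[N+:4][S-:5].FC(F)(F)[C:9]#[CH:2]`

On C1 of `COC([C:1]#[N+:4][S-:5])OC` sits a dimethoxymethyl group: a single carbon holding one hydrogen and two methoxy groups. That group is the one substituent on C1. C1 is triple-bonded to N4, which carries a formal plus charge, and N4 is bonded to S5, which carries a formal minus charge and has no other substituent. So the molecule is a three-atom chain of carbon, nitrogen and sulfur, capped by the dimethoxymethyl group at its carbon end, and its two end atoms are C1 and S5.

The partner is trifluoropropyne, `[CH:2]#[C:9]C(F)(F)F`. Its triple bond joins C9 and C2. C9 bears the trifluoromethyl group, and C2 bears a hydrogen.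

With labels on the reacting atoms, the whole change is `COC(OC)[C:1]#[N+:4][S-:5].FC(F)(F)[C:9]#[CH:2]>>COC(OC)[c:1]1[n:4][s:5][c:9](C(F)(F)F)[cH:2]1`. Two bonds form in this step: C1-C2 joins the carbon end of the chain to the hydrogen-bearing carbon of the partner, and S5-C9 joins the sulfur end to the carbon that holds the trifluoromethyl group. C1-N4 and C2-C9, both drawn as triple bonds in the reactants, end up as ring bonds in the product. As drawn, no bond breaks.

The product, `COC(OC)[c:1]1[cH:2][c:9](C(F)(F)F)[s:5][n:4]1`, is an isothiazole, with five ring atoms. Going round the ring, the order is C1, N4, S5, C9, C2, and back to C1. The nitrogen-sulfur bond of the chain is now part of the ring, and the product is drawn neutral. The dimethoxymethyl group stays on C1, beside N4 and C2. The trifluoromethyl group stays on C9, beside S5 and C2. The hydrogen stays on C2, which stands between the two substituted ring carbons.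

This reaction's class has a card, which rests on 41 reactions of our own computing; each is, as drawn, a 1,3-dipolar cycloaddition of a nitrile sulfide to an alkyne, and has a path that joins its two ends; all of them are computed here along the path that bonds the substituted carbon of the alkyne to the sulfur end of the dipole, and pair a nitrile sulfide with a terminal alkyne. A barrier counts from the separated molecules; all energies are electronic, at ωB97M-V/def2-TZVP//B3LYP-D3(BJ)/def2-SVP in the gas phase. Eight of ten barriers of the card lie between 5.6 kcal/mol and 11.5 kcal/mol; the median is 8.4 kcal/mol. The card's test on itself: each member is left out in turn and given the median of the others; the mean absolute error is 1.9 kcal/mol, and 44% of the estimates lie within two kcal/mol. This reaction's own estimate, made without it, is 8.5 kcal/mol. Calculated, the barrier is 4.9 kcal/mol. Against the card's middle eight tenths this barrier lies under the span's lower end. The estimate came out 3.6 kcal/mol too high, a miss larger than the card's mean error of 1.9 kcal/mol. At the saddle point, C1-C2 measures 2.16 Å to 2.36 Å in eight of ten of the card's reactions, 2.24 Å by the card's estimate and 2.30 Å in the calculation; S5-C9 measures 2.71 Å to 3.32 Å in eight of ten of the card's reactions, 2.85 Å by the card's estimate and 2.80 Å in the calculation. As judged by how far its bonds have changed, the saddle point is early.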